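`C[N+:8]([B-:5](F)(F)[CH2:2][C:6](c1ccccc1F)=[CH2:7])=[CH2:1]>>C[N:8]([B:5](F)F)[CH2:1][CH2:7][C:6](c1ccccc1F)=[CH2:2]`

`C[N+:8]([B-:5](F)(F)[CH2:2][C:6](c1cccc(C#N)c1)=[CH2:7])=[CH2:1]>>C[N:8]([B:5](F)F)[CH2:1][CH2:7][C:6](c1cccc(C#N)c1)=[CH2:2]`

Taken from left to right as drawn, each of the two reactions is a transfer of the allyl group from boron to the imine carbon within the adduct of an allylborane with an imine, over a ring of six, giving an aminoborane.

One change between the two drawings: the group on C6 is 2-fluorophenyl in the 2-fluorophenyl member and 3-cyanophenyl in the 3-cyanophenyl member. The rest of the account covers both members at once.

Left-hand side: a single molecule with formal charges on two neighbouring atoms, plus on N8 and minus on B5. B5 carries two fluorines and is bonded to N8 and to the methylene C2. C2 is attached to C6, and C6 is double-bonded to the methylene end C7. N8 is double-bonded to the methylene end C1.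

Right-hand side: again a single molecule, now with no formal charges. There is a chain from N8 through C1 and C7 to C6, and C2 is the methylene end on C6. B5 has three bonds, to N8 and its two fluorines.

Changes as drawn: C7-C1 forms and C2-B5 breaks. C7-C6 drops to a single bond, N8-C1 drops to a single bond, and C6-C2 rises to a double bond.

Where the group sits: on each side, the aromatic ring is bonded directly to C6, an atom whose bonds change. In the 2-fluorophenyl member, the fluorine is on the ring carbon next to the one bonded to C6. In the 3-cyanophenyl member, one ring carbon lies between the carbon bearing the cyano group and the carbon bonded to C6. So the fluorine and the cyano group themselves stand further off.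

The structures of reactants and products were optimised once, in the gas phase, and both media use them; lower means more negative or less positive, and a lower member is named only where the two differ by more than 1.0 kcal/mol; the level B3LYP-D3(BJ)/def2-SVP and electronic energy are common to the four reaction energies; a reaction energy is, for both members, the difference between the reactant and the product, each at its lowest located minimum, left-hand side subtracted from right-hand side.

The 2-fluorophenyl member has a reaction energy of -25.1 kcal/mol in the gas phase, the 3-cyanophenyl member one of -24.0 kcal/mol; the difference comes to 1.1 kcal/mol, and the lower value belongs to the 2-fluorophenyl member.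

The 2-fluorophenyl member's reaction energy in a conductor-like polarizable continuum model of acetonitrile amounts to -18.7 kcal/mol, the 3-cyanophenyl member's to -18.8 kcal/mol; neither is named as the lower, since 0.1 kcal/mol is too close to call.

The difference, the 3-cyanophenyl member's reaction energy less the 2-fluorophenyl member's, is what a formal exchange would cost or give: the 3-cyanophenyl member's reaction forwards together with the 2-fluorophenyl member's backwards.

The shifts from the gas phase to the conductor-like model of acetonitrile are +6.4 kcal/mol (the 2-fluorophenyl member) and +5.2 kcal/mol (the 3-cyanophenyl member): the difference goes from +1.1 kcal/mol to -0.1 kcal/mol, a change of 1.2 kcal/mol.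

The count for this class covers 182 pairs built from 134 reactions: this change of medium shifts a reaction energy by 5.5 kcal/mol and the difference within a pair by 0.6 kcal/mol, median sizes; in eight pairs out of ten the difference changes by at most 1.2 kcal/mol; ranking is possible in the gas phase for 102 pairs: in the conductor-like model of acetonitrile the ranking comes out the same in 86, opposite in none, too close to call in 16; the pairs counted for the class include this pair.

On a further pair from this class, the difference in the gas phase serves as the estimate in the conductor-like model of acetonitrile, to within 1.2 kcal/mol eight times out of ten; the ranking is kept in 86 of 102 ranked pairs; single reaction energies are shifted at least twice as much, 5.5 kcal/mol against 0.6 kcal/mol in the median; whether the continuum model is right in itself, these counts do not say.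

In this pair the difference changes by 1.2 kcal/mol, within the rule's 1.2 kcal/mol; the ranking that can be given in the gas phase, with the 2-fluorophenyl member lower, is too close to call in the conductor-like model of acetonitrile.

How often such an estimate holds was counted on some computed cases of the class; for further cases it may hold less often.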